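`C1C[N+:6]([O-:8])=[CH:9]C1.C/[CH:3]=[CH:1]/C=O>>C[C@H:3]1[O:8][N:6]2CCC[C@H:9]2[C@@H:1]1C=O`

`C1C[N+:6]([O-:8])=[CH:9]C1.C/[CH:1]=[CH:3]/C>>C[C@@H:1]1[C@H:9]2CCC[N:6]2[O:8][C@H:3]1C`

Each of the two reactions drawn here, read from left to right, is a 1,3-dipolar cycloaddition of a nitrone to an alkene.

The single change between the two structures lies at C1 of the alkene: the formyl member carries a formyl group there, and the methyl member a methyl group. In both members the alkene is drawn trans, with a methyl group on C3, and its C1-C3 double bond is the part that reacts. The nitrone is the same molecule in both: a five-membered ring of N6, C9 and three methylene carbons, in which the positively charged N6 bears the negatively charged O8 and is double-bonded to C9. Two new bonds form, C9-C1 and O8-C3. C9-N6 drops to a single bond, C1-C3 drops to a single bond, and no bond breaks. The varied group sits directly on C1, an atom that gains a bond. Each product is bicyclic: a new five-membered ring of O8, N6, C9, C1 and C3 shares the C9-N6 bond with the original ring. The formyl member's product has the formyl group on C1 and a methyl group on C3; the methyl member's product has methyl groups on both C1 and C3. C1, C3 and C9 are stereocentres as drawn.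

The kind of energy and the medium stay the same throughout: electronic energy, in the gas phase; no structure is optimised anew for either level: the geometries are those of B3LYP-D3(BJ)/def2-SVP; a barrier means, for both members, the height above the separated molecules; gaps of 1.0 kcal/mol or less are left uncalled. Where a member can go endo or exo, its exo transition state is the one taken; the endo paths are not compared here. At B3LYP-D3(BJ)/def2-SVP the barrier is 3.8 kcal/mol for the formyl member and 10.7 kcal/mol for the methyl member; the formyl member's is the lower by 6.9 kcal/mol. At ωB97M-V/def2-TZVP one finds a barrier of 7.4 kcal/mol for the formyl member and of 15.9 kcal/mol for the methyl member: the two lie 8.5 kcal/mol apart, and the formyl member has the lower barrier. The formyl member's barrier moves by +3.6 kcal/mol from B3LYP-D3(BJ)/def2-SVP to ωB97M-V/def2-TZVP, the methyl member's by +5.2 kcal/mol; with its sign, as the methyl member's barrier less the formyl member's, the gap reads +6.9 kcal/mol and then +8.5 kcal/mol: a move of 1.6 kcal/mol. Across 203 counted pairs of 275 reactions in this class, the same change of level moves a barrier by 5.3 kcal/mol in the median and a pair's gap by 0.6 kcal/mol, sizes without sign; eight of ten gaps move by 1.1 kcal/mol or less; among the 133 pairs with a called gap at B3LYP-D3(BJ)/def2-SVP the order is the same at ωB97M-V/def2-TZVP for 106, the other way round for none and too close to call for 27; the count takes in this pair too. Turning to a further pair of the class, the gap at ωB97M-V/def2-TZVP is usually found within 1.1 kcal/mol of the gap at B3LYP-D3(BJ)/def2-SVP; against a gap's 0.6 kcal/mol, a barrier's own median move is 5.3 kcal/mol: twice as much or more; none of these numbers says how accurate either level is. The gap of this pair moves by 1.6 kcal/mol, which lies beyond the 1.1 kcal/mol that covers eight cases of ten; the order of the two holds, with the formyl member the lower at B3LYP-D3(BJ)/def2-SVP as at ωB97M-V/def2-TZVP.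

How often such an estimate holds was counted on some computed cases of the class; for further cases it may hold less often.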